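`CC[C:3]1([C:5](=O)[N:9]=[N+:7]=[N-:1])CCCC1>>CC[C:3]1([N:9]=[C:5]=O)CCCC1.[N:7]#[N:1]`

`O=[C:5]([N:9]=[N+:7]=[N-:1])[C:3]1(C2OCCO2)CCCC1>>[N:1]#[N:7].O=[C:5]=[N:9][C:3]1(C2OCCO2)CCCC1`

The two reactions shown share their class: either one, taken from left to right as drawn, is a Curtius rearrangement.

The ethyl member and the 1,3-dioxolan-2-yl member share their reacting atoms and their carbocycle: in each, C3 belongs to a cyclopentane ring and carries an acyl azide chain, with the carbonyl carbon C5 bonded to N9, and N9, N7 and N1 in a row. The left-hand side of each reaction is that one molecule, the acyl azide. The right-hand side of each holds two molecules: an isocyanate, in which N9 stands on C3 and C5 stands between N9 and the oxygen, and dinitrogen, made up of N7 and N1. In both members the right-hand side has one new bond, as C3-N9 forms. Two bonds are gone: C3-C5 breaks, and N9-N7 breaks. Of the bonds present on both sides, C5-N9 rises to a double bond and N7-N1 rises to a triple bond.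

The one group that is changed stands on C3: an ethyl group in the ethyl member, and in the 1,3-dioxolan-2-yl member a five-membered ring with two oxygens, bonded to C3 through the carbon between them. C3 is itself an atom whose bonds change, and the group sits directly on it on each side. On the left-hand side the group shares C3 with C5; on the right-hand side it shares C3 with N9.

Lower means more negative or less positive, and a lower member is named only where the two differ by more than 1.0 kcal/mol; the structures of reactants and products were optimised once, at B3LYP-D3(BJ)/def2-SVP, and both levels use them; only the level changes; the reaction energies stay electronic and in the gas phase; right-hand side less left-hand side, taken between the separate, relaxed molecules of the two sides: that is either member's reaction energy.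

The ethyl member's reaction energy at M06-2X/def2-TZVP amounts to -55.0 kcal/mol, the 1,3-dioxolan-2-yl member's to -56.4 kcal/mol, so that the 1,3-dioxolan-2-yl member lies 1.4 kcal/mol lower.

Taken at ωB97M-V/def2-TZVP, the reaction energy is -55.3 kcal/mol in the ethyl member's case and -56.8 kcal/mol in the 1,3-dioxolan-2-yl member's; the two differ by 1.5 kcal/mol, with the 1,3-dioxolan-2-yl member the lower.

On paper, the 1,3-dioxolan-2-yl member's reaction forwards and the ethyl member's backwards add up to an exchange, whose energy is the 1,3-dioxolan-2-yl member's reaction energy less the ethyl member's.

Between M06-2X/def2-TZVP and ωB97M-V/def2-TZVP the shifts in reaction energy are -0.3 kcal/mol for the ethyl member, -0.4 kcal/mol for the 1,3-dioxolan-2-yl member; with its sign, the difference is -1.4 kcal/mol before and -1.5 kcal/mol after the change, 0.1 kcal/mol apart.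

For this class the count runs over 297 pairs, which draw on 203 reactions: signs aside, the median is 0.2 kcal/mol for a reaction energy's shift and 0.1 kcal/mol for a difference's change, and 0.3 kcal/mol bounds the change in eight pairs out of ten; of 143 pairs with a lower member at M06-2X/def2-TZVP, that member is still the lower at ωB97M-V/def2-TZVP in 138, the other one in none, and the call is too close in 5; this pair was itself counted.

On a further pair from this class, no correction is applied: the difference at M06-2X/def2-TZVP is taken over at ωB97M-V/def2-TZVP, and eight times out of ten that misses by 0.3 kcal/mol or less; in 138 of the 143 ranked pairs the lower member stays the same; for a single reaction energy the median shift is 0.2 kcal/mol, two times the difference's 0.1 kcal/mol or more; the accuracy of either level is not what these counts test.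

Held against that rule, this pair's difference changes by 0.1 kcal/mol, within the rule's 0.3 kcal/mol; the 1,3-dioxolan-2-yl member stays the lower member, at M06-2X/def2-TZVP and at ωB97M-V/def2-TZVP.

How often such an estimate holds was counted on some computed cases of the class; for further cases it may hold less often.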